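Start with the ring of atoms in which the bonds change; you can read it from the reaction as drawn: `CC(C)/[CH:2]=[S+:4]/[O-:9].C[C:5](C)=[CH:1]CC#N>>CC(C)[C@@H:2]1[S:4][O:9][C:5](C)(C)[C@H:1]1CC#N`.

The step drawn here, read from left to right, is a 1,3-dipolar cycloaddition of a sulfine (a thiocarbonyl oxide) to an alkene.

This sulfine has two forms, and this step starts from the one with the larger group on carbon across from the oxygen; its barrier and reaction energy count from that form alone.

What is that ring? At the saddle point the reacting atoms form a ring of five: C2, S4 and O9 from the sulfine, C5 and C1 from the alkene. Take the sulfine: C2 carries an isopropyl group and one hydrogen and is double-bonded to S4, which bears a formal positive charge, while O9 on S4 bears a formal negative charge. Now the alkene: C5 carries two methyl groups, and C1 carries one hydrogen and a cyanomethyl group. Which bonds change? Two bonds form, C2-C1 and O9-C5. C2-S4 drops to a single bond, and C1-C5 drops to a single bond. The saddle point is exo, with the cyanomethyl group as its reference group. What is new in the product? It has a ring holding S4 bonded to O9, with both formal charges gone; C2 and C1 are now stereocentres, and C5 bears O9 beside its two methyl groups.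

In this class two molecules meet at the saddle point; its barriers here are measured from the separated molecules, at B3LYP-D3(BJ)/def2-SVP, gas phase, on that level's own geometries and harmonic frequencies. No vibration is ever at rest; what all of them keep at absolute zero is the zero-point energy, and its change enters the barrier. A correction of +1.2 kcal/mol leads from this step's barrier of 5.8 kcal/mol in electronic energy to 7.0 kcal/mol with zero-point energy. 491 of this class's steps give a median correction of +1.5 kcal/mol; their middle four fifths span +1.3 kcal/mol to +1.8 kcal/mol; the step told here lies under that range. With only the electronic barrier of a further step in hand: add 1.5 kcal/mol, keep 0.3 kcal/mol as margin; at least four of five counted steps lay inside. The rule's answer for this step is 7.3 kcal/mol, the calculated barrier 7.0 kcal/mol; they part by 0.3 kcal/mol: inside the margin; the margin is the greater distance from the median to an end of the range, so a step past the end nearer the median may still fall inside it. A basis as small as def2-SVP describes oxidised sulfur poorly. B3LYP-D3(BJ)/def2-SVP puts this step's electronic barrier too low: on the same geometries ωB97M-V/def2-TZVP gives 16.5 kcal/mol.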